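`CO[C:3](C)=[C:1]=O.CCC[CH:6]=[O:8]`

As drawn, both ketenes carry a methyl group on C3, the terminal carbon of the cumulated unit, while C1, the central carbon, bears the ketene oxygen. The second group on C3 is the one change: a methoxy group in `CO[C:3](C)=[C:1]=O` and an isopropyl group in `C[C:3](=[C:1]=O)C(C)C`. The partner in both members is butanal, `CCC[CH:6]=[O:8]`, whose carbonyl carbon C6 bears a propyl chain and whose carbonyl oxygen is O8. C3-C6 forms and C1-O8 forms in the same step. The product, `CCC[C@H:6]1[O:8][C:1](=O)[C@@:3]1(C)OC` for the methoxy member, is a lactone with a four-membered ring. The varied group stands directly on C3, an atom that gains a bond.

The forecaster reasoned that the lone pair of the methoxy group would donate into the ketene framework and mistakenly took this to raise the nucleophilicity of C3, though such donation enriches the far carbon, C1. From that premise, it reasoned that the donation would help C3 engage C6. On the same premise, the forecaster thought that the isopropyl group would give C3 less help with no lone pair to offer. The forecaster argued further that the branched isopropyl group would get in the way during the approach of C3 to C6. The forecaster concluded that the methoxy ketene would have the lower barrier and judged how wide the gap would be.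

For the energies that follow, the level is ωB97M-V/def2-TZVP//B3LYP-D3(BJ)/def2-SVP in the gas phase and the energies are given in electronic energy, unless something else is named; a barrier is counted from the separated molecules. The blind forecast that the methoxy member would have the lower barrier holds: the barrier in electronic energy above the separated molecules at ωB97M-V/def2-TZVP//B3LYP-D3(BJ)/def2-SVP in the gas phase for the isopropyl member, 26.2 kcal/mol, is higher than that for the methoxy member, 16.1 kcal/mol. Concerning the size of the gap, the blind forecast of 2.5 kcal/mol for the gap by which the methoxy member would lie below the other, both barriers taken in electronic energy above the separated molecules at ωB97M-V/def2-TZVP//B3LYP-D3(BJ)/def2-SVP in the gas phase, came out 7.6 kcal/mol too small. From one member to the other, the barrier in electronic energy above the separated molecules at ωB97M-V/def2-TZVP//B3LYP-D3(BJ)/def2-SVP in the gas phase of the isopropyl member lies 10.1 kcal/mol above that of the methoxy member. For comparison, the barrier in electronic energy above the separated molecules at B3LYP-D3(BJ)/def2-SVP in the gas phase for the methoxy member, 11.2 kcal/mol, is lower than that for the isopropyl member, 22.4 kcal/mol.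

The group stands on C3. The question at each transition state is how far C3-C6 and C1-O8 have come, and what the atoms at their ends carry. Here charges are IAO charges and bond orders are Wiberg bond orders in the IAO basis, at B3LYP-D3(BJ)/def2-SVP. On bond progress, the mean share of their change in bond order that the two forming bonds have made at the transition state of the isopropyl member, 35%, is larger than that at the transition state of the methoxy member, 26%. The transition state is early in both members. How evenly do C3-C6 and C1-O8 change? The synchronicity at the transition state of the methoxy member, 0.81, is smaller than that at the transition state of the isopropyl member, 0.87. On C3, the atom with the varied group, the charge on C3 at the transition state of the methoxy member, 0.06 e, is more positive than that at the transition state of the isopropyl member, -0.12 e. C1 is the neighbour of C3 in both ketenes. There, the charge on C1 at the transition state of the isopropyl member, 0.43 e, is more positive than that at the transition state of the methoxy member, 0.37 e. The aldehyde atoms come next, and the two members are about the same in the charge on C6 and the charge on O8, all at the transition state. At the end of the step, with the ring closed, the reaction energy in electronic energy between the separate, relaxed molecules of the two sides at ωB97M-V/def2-TZVP//B3LYP-D3(BJ)/def2-SVP in the gas phase for the methoxy member, -44.0 kcal/mol, is lower than that for the isopropyl member, -34.8 kcal/mol.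

Does the charge on C1 at the transition state go along with the barrier in this pair?

In this pair the lower barrier in electronic energy above the separated molecules at ωB97M-V/def2-TZVP//B3LYP-D3(BJ)/def2-SVP in the gas phase goes with the less positive charge on C1 at the transition state.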